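In `C/[N:2]=[C:9](\c1ccc(-c2ccc(Cl)cc2)cc1)[N:5]=[N+:6]=[N-:1]>>C[n:2]1[c:9](-c2ccc(-c3ccc(Cl)cc3)cc2)[n:5][n:6][n:1]1`, one bond has to be made, N2-N1, and none has to be broken outright; with the new ring read in its Kekulé form, three other bonds, C9-N5, N2-C9 and N5-N6, change their order. The step drawn here, read from left to right, is an azide-tetrazole ring closure.

Where do the two ends of the new bond lie? Both lie in the one reactant molecule. They are the ends of an open chain of five atoms, which runs N2, C9, N5, N6, N1.

What sits at each of these atoms? N2 carries a methyl group and is drawn with a double bond to C9. C9 is bonded to N2 and N5 and also carries a biphenyl group, whose outer ring has a chlorine atom para to the link between the two rings. N5 is the azide nitrogen bonded to C9. N6 is the central azide nitrogen, with a formal positive charge, and is drawn with double bonds to both neighbours. N1 is the terminal azide nitrogen, with a formal negative charge.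

What has to happen along the chain? N2-N1 forms and joins the two ends. C9-N5, drawn single in the reactant, gains double-bond character. N2-C9, N5-N6 and N6-N1, all drawn double in the reactant, become bonds of the ring.

What is new in the product? It has a five-membered ring of one carbon and four nitrogen atoms, drawn with no formal charges. N2 bears the methyl group in that ring, and C9 bears the biphenyl group.

Barriers from the reactant at its lowest located minimum, in electronic energy, in the gas phase, on geometries optimised at B3LYP-D3(BJ)/def2-SVP. 13.0 kcal/mol at B3LYP-D3(BJ)/def2-SVP, 13.7 kcal/mol at B3LYP-D3(BJ)/def2-TZVP: this step's barrier moves by +0.7 kcal/mol between the two. Among the 355 steps of its class computed alike the median move is -0.1 kcal/mol; between -0.5 kcal/mol and +0.7 kcal/mol lie eight of ten: this step lies at the upper edge of that span. A small median move, -0.1 kcal/mol: on a next step of this class computed alike allow for 0.8 kcal/mol around the barrier at B3LYP-D3(BJ)/def2-SVP with the median added: so near the sum came to the barrier at B3LYP-D3(BJ)/def2-TZVP in eight of ten or more of these steps. Held against this step: the sum, 12.9 kcal/mol, lies 0.8 kcal/mol from the barrier at B3LYP-D3(BJ)/def2-TZVP, 13.7 kcal/mol: inside the allowance.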